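In `O=[N+]([O-])c1cccc([N:5]=[N+:4]=[N-:6])c1` the benzene ring stands directly on N5, with a nitro group meta to that nitrogen; N4 is the central nitrogen of the chain and N6 its free end. In `C1C[CH:3]=[CH:1]1` the atoms C1 and C3 are the two alkene carbons of a ring of four carbons, each with one hydrogen and each joined to a methylene group of that ring.

Which bonds have to change? The step as drawn is `O=[N+]([O-])c1cccc([N:5]=[N+:4]=[N-:6])c1.C1C[CH:3]=[CH:1]1>>O=[N+]([O-])c1cccc([N:5]2[N:4]=[N:6][C@@H:3]3CC[C@H:1]23)c1`. N5-C1 and N6-C3 are the two new bonds. C1-C3 drops to a single bond, and N5-N4 drops to a single bond. The step drawn here, read from left to right, is a 1,3-dipolar cycloaddition of an azide to an alkene. At the saddle point the reacting atoms form a ring of five atoms. That saddle point and the minima on both sides were optimised at B3LYP-D3(BJ)/def2-SVP, and every other level below is a single point on those geometries.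

What does each change of level do to the barrier? Unless something else is named, an energy here is an electronic energy at B3LYP-D3(BJ)/def2-SVP in the gas phase and a barrier is counted from the separated molecules. The first change keeps the functional and swaps the basis set: set against B3LYP-D3(BJ)/def2-SVP, B3LYP-D3(BJ)/def2-TZVP//B3LYP-D3(BJ)/def2-SVP raises the barrier, counted from the separated molecules, by 3.3 kcal/mol; both barriers are in electronic energy in the gas phase. Next comes a second functional on the basis set of the geometry: set against B3LYP-D3(BJ)/def2-SVP, PBE0-D3(BJ)/def2-SVP//B3LYP-D3(BJ)/def2-SVP moves the barrier, counted from the separated molecules, by 0.1 kcal/mol: the two values count as about the same; both barriers are in electronic energy in the gas phase. That second functional also appears on the other basis set: set against B3LYP-D3(BJ)/def2-SVP, PBE0-D3(BJ)/def2-TZVP//B3LYP-D3(BJ)/def2-SVP raises the barrier, counted from the separated molecules, by 2.9 kcal/mol; both barriers are in electronic energy in the gas phase. A third functional then enters on a basis set new to this step: set against B3LYP-D3(BJ)/def2-SVP, ωB97X-D/6-311+G(d,p)//B3LYP-D3(BJ)/def2-SVP raises the barrier, counted from the separated molecules, by 4.6 kcal/mol; both barriers are in electronic energy in the gas phase. The third functional on the basis set of the geometry comes at the end of the round: set against B3LYP-D3(BJ)/def2-SVP, ωB97X-D/def2-SVP//B3LYP-D3(BJ)/def2-SVP raises the barrier, counted from the separated molecules, by 4.0 kcal/mol; both barriers are in electronic energy in the gas phase.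

How high does the saddle point stand at each of these levels, taken in the same order? Level after level on the same structures (the saddle point and the minima on both sides, from B3LYP-D3(BJ)/def2-SVP), the barrier in electronic energy above the separated molecules in the gas phase reads 11.5 kcal/mol at B3LYP-D3(BJ)/def2-SVP, 14.8 kcal/mol at B3LYP-D3(BJ)/def2-TZVP, 11.6 kcal/mol at PBE0-D3(BJ)/def2-SVP, 14.4 kcal/mol at PBE0-D3(BJ)/def2-TZVP, 16.1 kcal/mol at ωB97X-D/6-311+G(d,p) and 15.5 kcal/mol at ωB97X-D/def2-SVP.

And how much energy separates the two sides of the step, once both new bonds stand in the product? The calculation arrives at a reaction energy that comes to -37.3 kcal/mol between the separate, relaxed molecules of the two sides, in electronic energy at B3LYP-D3(BJ)/def2-SVP in the gas phase. Beside that value stands a reaction energy that comes to -30.9 kcal/mol between the separate, relaxed molecules of the two sides, in electronic energy at B3LYP-D3(BJ)/def2-TZVP//B3LYP-D3(BJ)/def2-SVP in the gas phase. The second functional brings a reaction energy that comes to -44.4 kcal/mol between the separate, relaxed molecules of the two sides, in electronic energy at PBE0-D3(BJ)/def2-SVP//B3LYP-D3(BJ)/def2-SVP in the gas phase and a reaction energy that comes to -39.4 kcal/mol between the separate, relaxed molecules of the two sides, in electronic energy at PBE0-D3(BJ)/def2-TZVP//B3LYP-D3(BJ)/def2-SVP in the gas phase. The third functional brings a reaction energy that comes to -40.3 kcal/mol between the separate, relaxed molecules of the two sides, in electronic energy at ωB97X-D/6-311+G(d,p)//B3LYP-D3(BJ)/def2-SVP in the gas phase and a reaction energy that comes to -43.6 kcal/mol between the separate, relaxed molecules of the two sides, in electronic energy at ωB97X-D/def2-SVP//B3LYP-D3(BJ)/def2-SVP in the gas phase.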